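In the azide `COC(=O)C[N:4]=[N+:6]=[N-:1]`, N4 carries a methylene group bearing the ester, and the terminal N1 carries no group. The alkene partner is `C/[CH:5]=[CH:8]/C` in the methyl member and `C/[CH:5]=[CH:8]/OC` in the methoxy member. Both alkenes are drawn trans. C5 bears a methyl group in both partners, and C8 bears the group that varies. The two reactions as drawn are `COC(=O)C[N:4]=[N+:6]=[N-:1].C/[CH:5]=[CH:8]/C>>COC(=O)C[N:4]1[N:6]=[N:1][C@H:8](C)[C@H:5]1C` and `COC(=O)C[N:4]=[N+:6]=[N-:1].CO/[CH:8]=[CH:5]/C>>COC(=O)C[N:4]1[N:6]=[N:1][C@H:8](OC)[C@H:5]1C`. N4-C5 and N1-C8 form, C5-C8 and N4-N6 drop to single bonds, and a ring of five atoms closes. The change sits directly on C8, an atom that gains a bond, and the other end of that new bond is the terminal N1.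

The forecaster reasoned that a methyl group on C8 would be a weak donor and would leave the alkene a rather unreactive partner. It expected the methoxy group to be a much stronger donor through its lone pair. That lone pair should raise the occupied orbital of the alkene and polarise the double bond, with C5 as the nucleophilic end. The forecaster reasoned that the methoxy alkene would be more reactive toward an azide that it judged mildly electron-poor. The forecaster reasoned that this path would not harvest the full benefit of the methoxy group, because polarity would pair C5 with the terminal nitrogen. The forecaster concluded that the methoxy member would still have the lower barrier, and it guessed a definite size for the gap.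

Energies are given in electronic energy at ωB97M-V/def2-TZVP//B3LYP-D3(BJ)/def2-SVP in the gas phase and a barrier is counted from the separated molecules, unless something else is named. The blind forecast that the methoxy member would have the lower barrier does not hold: the barrier in electronic energy above the separated molecules at ωB97M-V/def2-TZVP//B3LYP-D3(BJ)/def2-SVP in the gas phase for the methyl member, 20.3 kcal/mol, is lower than that for the methoxy member, 23.4 kcal/mol. As for the size of the gap, the blind forecast of 2.0 kcal/mol for the gap by which the methoxy member would lie below the other, both barriers taken in electronic energy above the separated molecules at ωB97M-V/def2-TZVP//B3LYP-D3(BJ)/def2-SVP in the gas phase, came out 5.1 kcal/mol too large. Set side by side, the barrier in electronic energy above the separated molecules at ωB97M-V/def2-TZVP//B3LYP-D3(BJ)/def2-SVP in the gas phase of the methoxy member lies 3.1 kcal/mol above that of the methyl member.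

What do the two transition states look like? By bond order is meant the Wiberg bond order in the IAO basis, by charge the IAO charge, at B3LYP-D3(BJ)/def2-SVP. The transition state is early in both members, and the two members are about the same in the mean share of their change in bond order that the two forming bonds have made and the charge on N4, all at the transition state. The inquiry starts at the changed atom, C8, where N1-C8 forms. N1-C8 and N4-C5 are about equally far along at the transition state of the methoxy member. Across the two forming bonds, the synchronicity at the transition state of the methoxy member, 0.98, is larger than that at the transition state of the methyl member, 0.92. At C8, the atom that carries the varied group, the charge on C8 at the transition state of the methoxy member, 0.05 e, is more positive than that at the transition state of the methyl member, -0.13 e. At the neighbouring carbon, the charge on C5 at the transition state of the methoxy member, -0.11 e, is more negative than that at the transition state of the methyl member, -0.08 e. For the whole step, the reaction energy in electronic energy between the separate, relaxed molecules of the two sides at ωB97M-V/def2-TZVP//B3LYP-D3(BJ)/def2-SVP in the gas phase for the methyl member, -34.1 kcal/mol, is lower than that for the methoxy member, -32.5 kcal/mol. At the terminal nitrogen, the charge on N1 at the transition state of the methyl member, -0.17 e, is more positive than that at the transition state of the methoxy member, -0.21 e. Does the charge on N1 go along with the barrier here?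

In this pair the lower barrier in electronic energy above the separated molecules at ωB97M-V/def2-TZVP//B3LYP-D3(BJ)/def2-SVP in the gas phase goes with the less negative charge on N1 at the transition state.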